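Let us begin with what the board shows. On one side we draw `Cl[C:9]([CH:3]=[CH2:1])=[CH2:2]`: chlorine sits on C9, an inner carbon, and C9 is joined to the methylene end C2 and to C3, which carries the other methylene end, C1. On the other side we draw `CC/[CH:5]=[N:7]/C`: C5 bears an ethyl group and a hydrogen, N7 bears a methyl group, and a double bond joins the two.

Either diene end can go to C5, and that is our fork. In `Cl[C:9]([CH:3]=[CH2:1])=[CH2:2].CC/[CH:5]=[N:7]/C>>CC[C@@H:5]1[CH2:2][C:9](Cl)=[CH:3][CH2:1][N:7]1C` C2-C5 forms and C1-N7 forms, giving the meta product `CC[C@@H]1CC(Cl)=CCN1C`. In `Cl[C:9]([CH:3]=[CH2:1])=[CH2:2].CC/[CH:5]=[N:7]/C>>CC[C@@H:5]1[CH2:1][CH:3]=[C:9](Cl)[CH2:2][N:7]1C` C1-C5 forms and C2-N7 forms, giving the para product `CC[C@@H:5]1[CH2:1][CH:3]=[C:9](Cl)[CH2:2][N:7]1C`. Either way C9-C3 rises to a double bond, while C2-C9, C3-C1 and C5-N7 drop to single bonds. At the transition state the reacting atoms form a ring of six atoms on every path. Each regiochemistry comes in two forms, exo and endo, with the ethyl group as the reference. That gives us four paths: exo meta, exo para, endo meta and endo para.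

From the structures alone, what would one expect? The forecaster reasoned that C5 would be the electrophilic end of the imine. It reasoned that chlorine on C9 would give C2 the larger share of the diene's nucleophilic character. The forecaster expected that pairing C2 with C5 would be the better match, and that both para paths would lie above both meta paths. The forecaster thought that the ethyl group would offer no stabilising overlap in the endo approach. It expected that exo would lie below endo within each regiochemistry.

Unless something else is named, an energy here is an electronic energy at ωB97M-V/def2-TZVP on geometries from B3LYP-D3(BJ)/def2-SVP in the gas phase and a barrier is counted from the separated molecules. The blind forecast that the barriers would rise in the order the exo meta path, the endo meta path, the exo para path and the endo para path does not hold: in rising order of the barrier in electronic energy above the separated molecules at ωB97M-V/def2-TZVP//B3LYP-D3(BJ)/def2-SVP in the gas phase: the exo meta path, 23.0 kcal/mol; the exo para path, 24.1 kcal/mol; the endo meta path, 25.5 kcal/mol; the endo para path, 27.4 kcal/mol.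

Let us take the exo pair first. The exo meta path is favoured over the exo para path, of the paths computed, and the barrier in electronic energy above the separated molecules at ωB97M-V/def2-TZVP//B3LYP-D3(BJ)/def2-SVP in the gas phase of the exo para path lies 1.1 kcal/mol above that of the exo meta path. Now the two endo paths, each set against that same reference. The barrier in electronic energy above the separated molecules at ωB97M-V/def2-TZVP//B3LYP-D3(BJ)/def2-SVP in the gas phase of the endo meta path lies 2.5 kcal/mol above that of the exo meta path. The barrier in electronic energy above the separated molecules at ωB97M-V/def2-TZVP//B3LYP-D3(BJ)/def2-SVP in the gas phase of the endo para path lies 4.4 kcal/mol above that of the exo meta path. What lies past the barrier? Looking at the ring products, in rising order of the reaction energy in electronic energy between the separate, relaxed molecules of the two sides at ωB97M-V/def2-TZVP//B3LYP-D3(BJ)/def2-SVP in the gas phase: the exo meta path, -33.8 kcal/mol, and the endo meta path, -33.7 kcal/mol, and the endo para path, -33.7 kcal/mol, and the exo para path, -33.7 kcal/mol, about the same.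

We now go back to the transition states themselves. The charges are IAO charges and the bond orders are of Wiberg's kind, in the IAO basis, at B3LYP-D3(BJ)/def2-SVP. Take the forming bonds on the exo paths: the two forming bonds have made 37% of their change in bond order on average at the transition state of the exo meta path, and the two forming bonds have made 37% of their change in bond order on average at the transition state of the exo para path. On the endo paths, the two forming bonds have made 40% of their change in bond order on average at the transition state of the endo meta path, and the two forming bonds have made 41% of their change in bond order on average at the transition state of the endo para path. Placing each saddle point on its path, the transition state of the exo meta path is early, and the transition state of the exo para path is early. For the endo pair, the transition state of the endo meta path is early, while the transition state of the endo para path is central.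

Do the forming bonds of a path keep pace with each other? On that question, in rising order of the synchronicity at the transition state: the exo para path, 0.65, and the exo meta path, 0.68, about the same; the endo meta path, 0.91, and the endo para path, 0.91, about the same. For the exo paths the calculation can name one bond of each forming pair: C1-N7 is further along than C2-C5 at the transition state of the exo meta path, and C2-N7 is further along than C1-C5 at the transition state of the exo para path.

Next we write charges beside the atoms, beginning with the diene ends. There we find -0.36 e on C2 at the transition state of the exo meta path, beside -0.16 e on C1. The exo partner in the other regiochemistry shows -0.33 e on C1 at the transition state of the exo para path, beside -0.17 e on C2. On the endo side we find -0.33 e on C2 at the transition state of the endo meta path, beside -0.18 e on C1. Then come -0.31 e on C1 at the transition state of the endo para path, beside -0.20 e on C2.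

We cross over to the imine atoms. At the nitrogen, in rising order of the charge on N7 at the transition state: the endo meta path, -0.26 e, and the endo para path, -0.25 e, about the same; the exo meta path, -0.20 e, and the exo para path, -0.20 e, about the same. The imine carbon has 0.01 e on C5 at the transition state of the exo meta path and 0.00 e on C5 at the transition state of the exo para path. The endo pair shows 0.04 e on C5 at the transition state of the endo meta path and 0.03 e on C5 at the transition state of the endo para path.

Does the charge on C5 go along with the barrier here?

Among the four paths, in every pair that differs in both, the lower barrier in electronic energy above the separated molecules at ωB97M-V/def2-TZVP//B3LYP-D3(BJ)/def2-SVP in the gas phase goes with the less positive charge on C5 at the transition state; in three further pairs the barrier differs though that charge does not.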